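`Clc1ccc([N:6]=[N+:4]=[N-:8])cc1.CC(=O)O[CH:3]=[CH2:5]`

Two bonds form in this step, N6-C5 and N8-C3, and you can find both by their labels in the drawing: `Clc1ccc([N:6]=[N+:4]=[N-:8])cc1.CC(=O)O[CH:3]=[CH2:5]>>CC(=O)O[C@@H:3]1[N:8]=[N:4][N:6](c2ccc(Cl)cc2)[CH2:5]1`. The step drawn here, read from left to right, is a 1,3-dipolar cycloaddition of an azide to an alkene. Let us read the partners atom by atom. Here is the azide, `Clc1ccc([N:6]=[N+:4]=[N-:8])cc1`. N6 carries the chlorophenyl ring, N4 stands in the middle of the chain with the formal plus charge, and N8 is the terminal nitrogen with the formal minus charge. The chlorine stands opposite N6 on the ring, and its bond is drawn alike on both sides. Here is the alkene, `CC(=O)O[CH:3]=[CH2:5]`. C3 carries the oxygen of the acetate group, and C5 is the methylene end.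

Join N6 to C5 and N8 to C3, and the atoms N6, N4, N8, C3 and C5 close into a ring of five atoms: `CC(=O)O[C@@H:3]1[N:8]=[N:4][N:6](c2ccc(Cl)cc2)[CH2:5]1`. In that ring, C5-C3 drops to a single bond, and N6-N4 drops to a single bond as well. N8-N4 is drawn double on both sides. C3 now bears four different groups: the hydrogen, the acetate oxygen, N8 and C5.

Before you walk the path, you need two conventions. The setting, unless another is named: electronic energy, B3LYP-D3(BJ)/def2-SVP, the gas phase, with a barrier measured from the complex of the two partners. The bond orders are of Wiberg's kind, in the IAO basis.

Now fix your eye on N6-C5 and N8-C3 in the calculation: at 25% of the stretch of the path in which the bonds change, the electronic energy at B3LYP-D3(BJ)/def2-SVP in the gas phase is 17.1 kcal/mol above the complex of the two partners, with N6-C5 at 2.31 Å (bond order 0.15), N8-C3 at 2.35 Å (0.15). The top of the climb is the next thing to ask about. How high is the barrier that you have to cross? The calculation gives a barrier of 20.6 kcal/mol at B3LYP-D3(BJ)/def2-SVP in the gas phase, in electronic energy, above the complex of the two partners, and right beside it stands a barrier of 23.9 kcal/mol at ωB97M-V/def2-TZVP//B3LYP-D3(BJ)/def2-SVP in the gas phase, in electronic energy, above the complex of the two partners. Where does the transition state lie on the path? 44% of the stretch of the path in which the bonds change lies before the transition state. And how far have the forming bonds come there in bond order? The two forming bonds have made 36% of their change in bond order at the transition state, on average: by that measure (under 40% early, over 60% late) it is early; where it lies on the way, in per cent of the stretch, is another measure. Do N8-C3 and N6-C5 change one after the other, or in the same stretch of the path? Along the path N8-C3 and N6-C5 change together. Along the path the bonds change in one stage.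

Go on along the path past the transition state and read N6-C5 and N8-C3 again: at 73% of the stretch of the path in which the bonds change, the electronic energy at B3LYP-D3(BJ)/def2-SVP in the gas phase is 8.9 kcal/mol above the complex of the two partners, with N6-C5 at 1.83 Å (bond order 0.71), N8-C3 at 1.81 Å (0.73). From the point at 73% of that stretch the energy has 30.9 kcal/mol yet to fall to the minimum at the product end of the path. The step comes out with a -22.0 kcal/mol reaction energy at B3LYP-D3(BJ)/def2-SVP in the gas phase, in electronic energy, between the minima at the two ends of the path.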